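As drawn, `C[c:6]1[cH:4][cH:2][c:7](C)o1` is a five-membered ring of four carbons and one oxygen, with a methyl group on each of the two carbons next to that oxygen, C6 and C7. The partner `[CH2:5]=[CH:9]C=O` has an aldehyde group on C9, while C5 is an unsubstituted methylene end. In the step, C6-C5 forms and C7-C9 forms. C4-C2 rises to a double bond, while C6-C4 drops to a single bond, C2-C7 drops to a single bond and C5-C9 drops to a single bond. The reacting atoms form a ring of six atoms at the transition state, which is endo and has the aldehyde's carbonyl group s-cis to the reacting C5-C9 double bond. The product `C[C@:6]12[CH:4]=[CH:2][C@:7](C)(O1)[C@@H:9](C=O)[CH2:5]2` is bicyclic, with the oxygen as a bridge between C6 and C7.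

The forecaster reasoned that the aldehyde group would make its double bond a better acceptor of electron density from the ring. It reasoned that the two methyl groups should help this electronic pairing, but that they would also get in the way of the incoming partner and cancel part of the benefit. For the reaction energy, the forecaster argued that the ring's special stability would be given up and a bridged frame built, while two pi bonds would become two sigma bonds. The forecaster concluded that these opposing effects should leave an energy release.

A convention for the energies is needed at this point: unless something else is named, an energy here is an electronic energy at ωB97M-V/def2-TZVP on geometries from B3LYP-D3(BJ)/def2-SVP in the gas phase, and a barrier is counted from the separated molecules. For the saddle point of this step the calculation gives a 16.3 kcal/mol barrier in electronic energy above the separated molecules at ωB97M-V/def2-TZVP//B3LYP-D3(BJ)/def2-SVP in the gas phase. The blind forecast of 20.5 kcal/mol for the barrier in electronic energy above the separated molecules at ωB97M-V/def2-TZVP//B3LYP-D3(BJ)/def2-SVP in the gas phase lies 4.2 kcal/mol over the calculated value. Across the step as a whole there is a reaction energy in electronic energy between the separate, relaxed molecules of the two sides at ωB97M-V/def2-TZVP//B3LYP-D3(BJ)/def2-SVP in the gas phase that comes to -13.1 kcal/mol. On that quantity, the blind forecast of -14.0 kcal/mol for the reaction energy in electronic energy between the separate, relaxed molecules of the two sides at ωB97M-V/def2-TZVP//B3LYP-D3(BJ)/def2-SVP in the gas phase lies 0.9 kcal/mol under the calculated value and counts as a hit.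

The same geometries were then evaluated at several levels, and the barrier in electronic energy above the separated molecules in the gas phase, always with the saddle point and the minima on both sides as optimised at B3LYP-D3(BJ)/def2-SVP, comes to 11.4 kcal/mol at B3LYP-D3(BJ)/def2-SVP, 20.7 kcal/mol at B3LYP/6-31G(d), 13.4 kcal/mol at M06-2X/6-31G(d), 8.3 kcal/mol at PBE0-D3(BJ)/def2-SVP and 16.3 kcal/mol at ωB97M-V/def2-TZVP. Each can be set against the geometry's own level. In electronic energy in the gas phase, the change from B3LYP-D3(BJ)/def2-SVP to B3LYP/6-31G(d)//B3LYP-D3(BJ)/def2-SVP raises the barrier, counted from the separated molecules, by 9.3 kcal/mol. In electronic energy in the gas phase, the change from B3LYP-D3(BJ)/def2-SVP to M06-2X/6-31G(d)//B3LYP-D3(BJ)/def2-SVP raises the barrier, counted from the separated molecules, by 2.0 kcal/mol. In electronic energy in the gas phase, the change from B3LYP-D3(BJ)/def2-SVP to PBE0-D3(BJ)/def2-SVP//B3LYP-D3(BJ)/def2-SVP lowers the barrier, counted from the separated molecules, by 3.1 kcal/mol.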